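`CC(C)C[CH:7]=[CH2:10].FC(F)(F)[C:4](=[O:8])[O:2][OH:5]>>CC(C)C[C@H:7]1[CH2:10][O:5]1.FC(F)(F)[C:4]([OH:8])=[O:2]`

`CC(C)C[CH:7]=[CH2:10].C[C:4](=[O:8])[O:2][OH:5]>>CC(C)C[C@H:7]1[CH2:10][O:5]1.C[C:4]([OH:8])=[O:2]`

One class holds both reactions shown: taken from left to right as drawn, either one is an epoxidation of an alkene by a peracid (the Prilezhaev reaction).

Both reactions have the same alkene on the left-hand side and the same epoxide on the right-hand side. In the trifluoromethyl member the alkene stands beside the peracid bearing a trifluoromethyl group; in the methyl member it stands beside the peracid bearing a methyl group. On the right-hand side, each peracid has become the carboxylic acid with that group. The epoxide is a three-membered ring of two carbons and one oxygen. The right-hand side has three bonds that the left-hand side lacks: C10-O5 and C7-O5, which close the ring, and H5-O8, which makes O8 the hydroxyl oxygen of the acid. Gone are O5-H5 and O5-O2. C10-C7 drops to a single bond, C4-O8 drops to a single bond, and O2-C4 rises to a double bond. The one group changed is the substituent on C4: trifluoromethyl in one member, methyl in the other. On each side its carbon is bonded to C4, so it sits next to an atom whose bonds change. On the left-hand side, C4 and O2 separate it from O5; on the right-hand side, it belongs to the acid and O5 to the epoxide.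

A difference of 1.0 kcal/mol or less is too close to call; above that, the lower reaction energy is the more negative or less positive one; either member's reaction energy is a difference between the separate, relaxed molecules of the two sides: right-hand side less left-hand side; only the medium changes; the reaction energies stay electronic and at B3LYP-D3(BJ)/def2-SVP; structures are not part of the comparison: reactants and products are the gas-phase ones in both media.

Taken in the gas phase, the reaction energy is -51.8 kcal/mol in the trifluoromethyl member's case and -48.3 kcal/mol in the methyl member's; the difference comes to 3.5 kcal/mol, and the lower value belongs to the trifluoromethyl member.

In a conductor-like polarizable continuum model of acetonitrile, -55.6 kcal/mol is computed as the reaction energy of the trifluoromethyl member, -50.8 kcal/mol as that of the methyl member: the trifluoromethyl member is lower in reaction energy by 4.8 kcal/mol.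

Run the methyl member's reaction forwards and the trifluoromethyl member's backwards, on paper: the energy of that exchange is the methyl member's reaction energy less the trifluoromethyl member's.

The step from the gas phase to the conductor-like model of acetonitrile changes the reaction energy of the trifluoromethyl member by -3.8 kcal/mol and that of the methyl member by -2.5 kcal/mol: the difference goes from +3.5 kcal/mol to +4.8 kcal/mol, a change of 1.3 kcal/mol.

The count for this class covers 570 pairs built from 412 reactions: a pair's difference changes by a median of 0.3 kcal/mol, against 2.7 kcal/mol for a reaction energy alone, both as sizes; in eight pairs out of ten the change is 0.8 kcal/mol or less; 314 pairs can be ranked in the gas phase, and in the conductor-like model of acetonitrile the ranking is unchanged in 288, reversed in none and lost, as too close, in 26; that count includes this pair.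

Looking ahead to the next pair of this class, carry the difference in the gas phase over unchanged; eight times out of ten the difference in the conductor-like model of acetonitrile lies within 0.8 kcal/mol of that; the ranking is kept in 288 of 314 ranked pairs; one reaction energy alone shifts by 2.7 kcal/mol in the median, at least double the 0.3 kcal/mol of a difference; the accuracy of the continuum model is not what these counts test.

This pair's own difference changes by 1.3 kcal/mol between the two settings, outside the rule's 0.8 kcal/mol; in the gas phase as in the conductor-like model of acetonitrile, the lower reaction energy belongs to the trifluoromethyl member.

How often such an estimate holds was counted on some computed cases of the class; for further cases it may hold less often.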